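`Brc1ccc([C:2]([C:7]2=[C:5]([CH3:3])CCC2)=[O:4])cc1`

The reactant contains one five-membered all-carbon ring and one benzene ring that bears a bromine atom. The carbonyl carbon C2 carries O4 and the bromophenyl ring, and its third neighbour is C7. C7 is double-bonded to C5, and C5 bears the methyl carbon C3, whose hydrogen H3 is the one that moves. The reaction as drawn is `Brc1ccc([C:2]([C:7]2=[C:5]([CH3:3])CCC2)=[O:4])cc1>>Brc1ccc(/[C:2](=[C:7]2\CCC[C:5]2=[CH2:3])[OH:4])cc1`.

The step drawn here, read from left to right, is a [1,5] sigmatropic shift of hydrogen from a methyl group, cis to the carbonyl group, to the oxygen of an enone or enal, giving a dienol.

Reading the two sides against each other, H3-C3 breaks and H3-O4 forms. In the same step, C3-C5 rises to a double bond, C5-C7 drops to a single bond, C7-C2 rises to a double bond and C2-O4 drops to a single bond.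

From the structures alone one would expect a demanding step. The forecaster reasoned that H3 would have to travel between two atoms standing far apart in the reactant. It mistook C3 for an unactivated methyl carbon with a strong bond to H3, though C3 is in fact allylic, which weakens that bond. The forecaster thought the carbonyl group only moderately eager to take up H3 because of conjugation with the bromophenyl ring and the ring alkene. It concluded that the barrier would be high. The forecaster pictured H3 already closer to O4 than to C3 at the transition state, and it concluded that the transition state would be late. It argued that a single hydrogen moving in a cyclic array would leave no room for an intermediate or for distinct phases. The forecaster concluded that neither bond change would lead and that the path would run in one stage.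

Unless the sentence names something else, read every energy as electronic energy at B3LYP-D3(BJ)/def2-SVP in the gas phase and every barrier as measured from the minimum at the reactant end of the path. The bond orders are of Wiberg's kind, in the IAO basis. The atom to watch is H3, and once 25% of the stretch of the path in which the bonds change lies behind, the electronic energy at B3LYP-D3(BJ)/def2-SVP in the gas phase has come to 17.9 kcal/mol above the minimum at the reactant end of the path; H3-O4 measures 1.56 Å (bond order 0.14), H3-C3 measures 1.15 Å (0.76). Where does the transition state lie? The transition state lies at 44% of the stretch of the path in which the bonds change.

For the climb to that saddle point the calculation gives a 30.6 kcal/mol barrier in electronic energy above the minimum at the reactant end of the path at ωB97M-V/def2-TZVP//B3LYP-D3(BJ)/def2-SVP in the gas phase. Beside it stands a 27.1 kcal/mol barrier in electronic energy above the minimum at the reactant end of the path at B3LYP-D3(BJ)/def2-SVP in the gas phase. The blind forecast of 38.0 kcal/mol for the barrier in electronic energy above the minimum at the reactant end of the path at B3LYP-D3(BJ)/def2-SVP in the gas phase turned out 10.9 kcal/mol too high.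

How far has each of the two bonds at H3 come there? At the transition state, H3-C3 and H3-O4 are about equally far along. As for the position of the saddle point, the blind forecast that the transition state would be late does not hold: the two forming and breaking bonds have made 53% of their change in bond order at the transition state, on average: by that measure (under 40% early, over 60% late) it is central; where it lies on the way, in per cent of the stretch, is another measure.

On H3-O4 and H3-C3 again, once 50% of the stretch of the path in which the bonds change lies behind, the electronic energy at B3LYP-D3(BJ)/def2-SVP in the gas phase has come to 25.8 kcal/mol above the minimum at the reactant end of the path; H3-O4 measures 1.15 Å (bond order 0.53), H3-C3 measures 1.48 Å (0.31). At 50% of that stretch the path is not yet at its end: the energy there lies 14.5 kcal/mol above the minimum at the product end of the path. The calculation gives a reaction energy of 11.3 kcal/mol in electronic energy between the minima at the two ends of the path at B3LYP-D3(BJ)/def2-SVP in the gas phase.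

How do H3-C3 and H3-O4 compare across the stretch? H3-C3 reaches half of its change at 42% of the stretch of the path in which the bonds change, and H3-O4 reaches half of its change at 43% of that stretch. On the sequence, the blind forecast that the two bonds would change together along the path is left without a verdict here. The forecast that the path would run in one stage holds: along the path the bonds change in one stage.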